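`C/[N:9]=[C:7](C)/[CH:1]=[C:3](/Cl)[CH3:5]`

What is actually in front of us, before any number? N9 carries a methyl group and is double-bonded to C7, which bears another methyl group. C7 is joined to C1, a carbon with a single hydrogen, and C1 is double-bonded to C3. C3 holds a chlorine atom and the methyl carbon C5, and one hydrogen of that methyl group will be called H5. The reaction as drawn is `C/[N:9]=[C:7](C)/[CH:1]=[C:3](/Cl)[CH3:5]>>C[NH:9]/[C:7](C)=[CH:1]\[C:3](Cl)=[CH2:5]`. As drawn, from left to right, this step is a [1,5] sigmatropic shift of hydrogen from a methyl group, cis to the imine carbon and facing the lone pair of nitrogen, to the nitrogen of a 1-azadiene, giving a dienamine.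

What has to change? H5-C5 breaks and H5-N9 forms, so H5 ends on nitrogen. The drawing asks for a shift of the double bonds too: C5-C3 rises to a double bond, C3-C1 drops to a single bond, C1-C7 rises to a double bond and C7-N9 drops to a single bond. The chlorine atom and the methyl groups on C7 and N9 stay where they are.

Three things have to be known. How high does the saddle point stand above the reactant? How much of that height depends on the kind of energy quoted? And where does the path end, relative to its start?

A barrier needs its terms stated. The setting, unless another is named: electronic energy, ωB97M-V/def2-TZVP//B3LYP-D3(BJ)/def2-SVP, the gas phase, with a barrier measured from the reactant at its lowest located minimum. On those terms the transfer of H5 costs a 26.0 kcal/mol barrier above the reactant at its lowest located minimum, in electronic energy at ωB97M-V/def2-TZVP//B3LYP-D3(BJ)/def2-SVP in the gas phase.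

A bare electronic energy leaves out vibration, and a sceptic asks what vibration changes. Zero-point energy is the vibrational energy that every molecule keeps even in its lowest quantum state. With that term counted for reactant and saddle point, the step carries a 23.3 kcal/mol barrier above the reactant at its lowest located minimum, in electronic energy with zero-point energy at ωB97M-V/def2-TZVP//B3LYP-D3(BJ)/def2-SVP in the gas phase. How large is the correction on its own? At B3LYP-D3(BJ)/def2-SVP in the gas phase, electronic energy with zero-point energy in place of electronic energy lowers the barrier, counted from the reactant at its lowest located minimum, by 2.7 kcal/mol.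

Enthalpy is the next kind of energy to ask about, and the step stands at a 22.6 kcal/mol barrier above the reactant at its lowest located minimum, in enthalpy at ωB97M-V/def2-TZVP//B3LYP-D3(BJ)/def2-SVP in the gas phase. And the correction by itself? At B3LYP-D3(BJ)/def2-SVP in the gas phase, enthalpy in place of electronic energy lowers the barrier, counted from the reactant at its lowest located minimum, by 3.4 kcal/mol.

Free energy brings two further choices, and each has to be named. With every mode treated as harmonic, the step carries a 24.6 kcal/mol barrier above the reactant at its lowest located minimum, in free energy (harmonic, 1 atm) at ωB97M-V/def2-TZVP//B3LYP-D3(BJ)/def2-SVP in the gas phase. What happens when the low modes are handled differently? The step then carries a 24.2 kcal/mol barrier above the reactant at its lowest located minimum, in free energy (low modes after Grimme, 1 atm) at ωB97M-V/def2-TZVP//B3LYP-D3(BJ)/def2-SVP in the gas phase. Does the standard state change anything? For the harmonic treatment, the calculation arrives at a 24.6 kcal/mol barrier above the reactant at its lowest located minimum, in free energy (harmonic, 1 M) at ωB97M-V/def2-TZVP//B3LYP-D3(BJ)/def2-SVP in the gas phase. The low-mode treatment has as its counterpart a 24.2 kcal/mol barrier above the reactant at its lowest located minimum, in free energy (low modes after Grimme, 1 M) at ωB97M-V/def2-TZVP//B3LYP-D3(BJ)/def2-SVP in the gas phase.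

One question is left: where does the step lead? The path shows a reaction energy of 1.3 kcal/mol between the minima at the two ends of the path, in electronic energy at B3LYP-D3(BJ)/def2-SVP in the gas phase. The step ends with a reaction energy of 1.7 kcal/mol between the minima at the two ends of the path, in electronic energy at ωB97M-V/def2-TZVP//B3LYP-D3(BJ)/def2-SVP in the gas phase.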